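`C/[C:4](c1ccc([N+](=O)[O-])cc1)=[S+:9]\[O-:7].FC(F)(F)[C:3]#[CH:1]>>C[C@@:4]1(c2ccc([N+](=O)[O-])cc2)[S:9][O:7][C:3](C(F)(F)F)=[CH:1]1`

`COc1ccc(/[C:4](C)=[S+:9]/[O-:7])cc1.FC(F)(F)[C:3]#[CH:1]>>COc1ccc([C@:4]2(C)[S:9][O:7][C:3](C(F)(F)F)=[CH:1]2)cc1`

The pair shown is made of two reactions of a single class: each time, from left to right as drawn, a 1,3-dipolar cycloaddition of a sulfine (a thiocarbonyl oxide) to an alkyne.

The 4-nitrophenyl member and the 4-methoxyphenyl member share one alkyne, drawn with a trifluoromethyl group on C3 and a hydrogen on C1. They also share the reacting chain of the sulfine: C4 is doubly bonded to S9, and S9 is singly bonded to O7, with a formal positive charge on S9 and a formal negative charge on O7. The left-hand side of each reaction holds two separate molecules, the sulfine and the alkyne. The right-hand side holds one molecule, a five-membered ring of C4, S9, O7, C3 and C1 that carries no formal charges. Two bonds are new on the right-hand side: C4-C1 joins the sulfine carbon to the alkyne carbon bearing the hydrogen, and O7-C3 joins the sulfine oxygen to the alkyne carbon bearing the trifluoromethyl group. C4-S9 drops to a single bond. C1-C3, a triple bond on the left-hand side, is a double bond in the ring on the right-hand side. The one group changed is the aryl group on C4: 4-nitrophenyl in the 4-nitrophenyl member, 4-methoxyphenyl in the 4-methoxyphenyl member. On both sides of each reaction this group sits on C4, an atom whose bonds change, and is attached through one ring carbon. The nitro or methoxy substituent stands at the ring position opposite that carbon, further off from the atoms whose bonds change.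

A difference of 1.0 kcal/mol or less is too close to call; above that, the lower reaction energy is the more negative or less positive one; one definition serves both members: right-hand side less left-hand side, taken between the separate, relaxed molecules of the two sides; only the medium changes; the reaction energies stay electronic and at B3LYP-D3(BJ)/def2-SVP; the four numbers rest on the structures optimised in the gas phase.

In the gas phase, -60.7 kcal/mol is computed as the reaction energy of the 4-nitrophenyl member, -60.1 kcal/mol as that of the 4-methoxyphenyl member; with a difference of 0.6 kcal/mol no lower member is named.

The 4-nitrophenyl member's reaction energy in a conductor-like polarizable continuum model of acetonitrile amounts to -57.0 kcal/mol, the 4-methoxyphenyl member's to -55.5 kcal/mol; the difference comes to 1.5 kcal/mol, and the lower value belongs to the 4-nitrophenyl member.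

Run the 4-methoxyphenyl member's reaction forwards and the 4-nitrophenyl member's backwards, on paper: the energy of that exchange is the 4-methoxyphenyl member's reaction energy less the 4-nitrophenyl member's.

As the medium changes, the 4-nitrophenyl member's reaction energy shifts by +3.7 kcal/mol, the 4-methoxyphenyl member's by +4.6 kcal/mol; the difference was +0.6 kcal/mol and becomes +1.5 kcal/mol: a change of 0.9 kcal/mol.

The count for this class covers 566 pairs built from 461 reactions: by size, reaction energies shift by 4.7 kcal/mol in the median and differences change by 0.5 kcal/mol; eight in ten differences change by no more than 1.0 kcal/mol; of 435 pairs with a lower member in the gas phase, that member is still the lower in the conductor-like model of acetonitrile in 411, the other one in 1, and the call is too close in 23; the pairs counted for the class include this pair.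

In the case of one more pair from this class, take the difference in the conductor-like model of acetonitrile to be its value in the gas phase: within 1.0 kcal/mol of that value eight times out of ten; the lower member stays the lower in 411 of 435 pairs that can be ranked; a difference changes by 0.5 kcal/mol in the median, a reaction energy on its own shifts by 4.7 kcal/mol: at least twice as much; the accuracy of the continuum model is not what these counts test.

For this pair the rule is off by 0.9 kcal/mol, a miss within the 1.0 kcal/mol that covers eight pairs in ten; and a ranking is possible in the conductor-like model of acetonitrile (the 4-nitrophenyl member lower) but not in the gas phase.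

How often such an estimate holds was counted on some computed cases of the class; for further cases it may hold less often.

Oxidised sulfur needs a larger basis than def2-SVP. The gas-phase reaction energies are better taken from ωB97M-V/def2-TZVP, which on the same geometries gives -52.0 kcal/mol for the 4-nitrophenyl member and -51.5 kcal/mol for the 4-methoxyphenyl member.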